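`C[C:4]1(C)[CH:2]=[C:1](c2cccc(F)c2)[CH:5]=[CH:9][S:3]1`

Two methyl groups sit on C4, the saturated ring carbon, and C4 carries no hydrogen. C4 is bonded directly to the sulfur atom S3, which has no substituent beyond its two ring neighbours, C4 and C9. The other neighbour of C4 is C2, a carbon with one hydrogen, double-bonded to C1. C1 bears a phenyl ring with a fluorine at its meta position. On the far side of the sulfur stands C9, with one hydrogen, double-bonded to C5, which also has one hydrogen and is bonded to C1. The ring holds six atoms: one sulfur and five carbons.

The step as drawn is `C[C:4]1(C)[CH:2]=[C:1](c2cccc(F)c2)[CH:5]=[CH:9][S:3]1>>C[C:4](C)=[CH:2]/[C:1](c1cccc(F)c1)=[CH:5]\[CH:9]=[S:3]`.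

The step drawn here, read from left to right, is a six-electron ring opening of a 2H-thiopyran, in which the bond from sulfur to the saturated ring carbon breaks, to an open-chain thiocarbonyl compound with a cis middle double bond.

The one bond that breaks is S3-C4, and the ring opens. C2-C1 drops to a single bond, and C5-C9 drops to a single bond. C4-C2 rises to a double bond, C1-C5 rises to a double bond, and S3-C9 rises to a double bond. The product has no ring apart from the fluorophenyl group and has three double bonds in a chain, each separated from the next by one single bond. C4 now bears its two methyl groups at one end of that chain, as a dimethyl-substituted alkene carbon. S3 now stands at the other end, bonded to C9 alone.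

The geometries come from B3LYP-D3(BJ)/def2-SVP; the barriers, electronic energies in the gas phase, count from the reactant at its lowest located minimum. At B3LYP-D3(BJ)/def2-SVP this step's barrier is 21.4 kcal/mol, at B3LYP-D3(BJ)/def2-TZVP 21.6 kcal/mol: a move by +0.2 kcal/mol. The moves of 290 steps computed alike in its class have the median +0.3 kcal/mol; eight of ten are found in the span from +0.1 kcal/mol to +0.7 kcal/mol: this step lies inside that span. A small median move, +0.3 kcal/mol: the allowance is what to mind; the barrier at B3LYP-D3(BJ)/def2-TZVP of a next step computed alike is estimated by its barrier at B3LYP-D3(BJ)/def2-SVP with the class's median added, give or take 0.4 kcal/mol: for eight of ten or more of the counted steps the allowance was enough. With nothing added this step's barriers at B3LYP-D3(BJ)/def2-SVP and at B3LYP-D3(BJ)/def2-TZVP lie 0.2 kcal/mol apart; after the median is added the sum, 21.7 kcal/mol, stands 0.1 kcal/mol away, within the allowance. This step belongs to the 290 steps counted. B3LYP-D3(BJ)/def2-TZVP puts this step's barrier too low: on the same geometries ωB97M-V/def2-TZVP gives 29.9 kcal/mol.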